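The forecaster could see the two drawn molecules, the product, the list of bonds that change, and the method and medium of the calculation; it could see no energy, no length and no bond order. The reaction is `C[C:7]1=[CH:5][CH:2]=[CH:9]C1.N#C/[CH:3]=[CH:1]\C#N>>C[C@@:7]12C[C@@H:9]([CH:2]=[CH:5]1)[C@@H:1](C#N)[C@H:3]2C#N`. In the naming used from now on, partner A is `C[C:7]1=[CH:5][CH:2]=[CH:9]C1`, which bears C2, C5, C7 and C9, and partner B is `N#C/[CH:3]=[CH:1]\C#N`, which bears C1 and C3. Partner A is a five-membered ring with two double bonds and a methyl group on C7. Partner B is an alkene with one cyano group on each of its two carbons. In the product, C7-C3 forms and C9-C1 forms, so a new ring closes across partner A. C7-C5 drops to a single bond, C2-C9 drops to a single bond, C3-C1 drops to a single bond, and C5-C2 rises to a double bond.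

The forecaster reasoned that electrons would flow from the ring diene into the alkene with its two cyano groups. It reasoned that this pairing should give a fast cycloaddition, and that the two cyano groups would bring the barrier down. The methyl group on C7 was thought to help electronically, but the forecaster expected it to get in the way of the new bond at that carbon and so to add somewhat to the barrier. The forecaster expected a substituted terminus to lag behind an unsubstituted one. The bond from C9 to C1 should therefore be the shorter of the two at the transition state, and the bond from C7 to C3 was expected to be the longer. The forecaster pictured both new bonds as still long there, and it reasoned that the ring carbons would be only partly pyramidalized and the double bonds of the diene only partly stretched. The transition state should thus come early on the path.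

The reacting atoms form a ring of six atoms at the endo saddle point, which is marked by a single imaginary frequency of 426i cm-1. At the methyl-bearing end the optimised structure has C7-C3 measuring 2.26 Å at the transition state. The forecast of 2.38 Å for C7-C3 is 0.12 Å longer than the calculated value and counts as a hit. At the other end of the diene the geometry shows C9-C1 measuring 2.18 Å. For this second distance, the forecast of 2.18 Å for C9-C1 is exactly the calculated value and counts as a hit.

How far the bonds have come is a matter of bond orders, and by bond order is meant the Wiberg bond order in the IAO basis, by charge the IAO charge, at B3LYP-D3(BJ)/def2-SVP. On that scale C7-C3 has made 36% of its change in bond order at the transition state, and C9-C1 has made 40% of its change in bond order. Regarding the place of the saddle point on the path, the blind forecast that the transition state would be early holds: this is an early transition state.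

The height remains, and here energies are given in electronic energy at ωB97M-V/def2-TZVP//B3LYP-D3(BJ)/def2-SVP in the gas phase, unless something else is named, and a barrier is counted from the separated molecules. The calculation finds a barrier in electronic energy above the separated molecules at ωB97M-V/def2-TZVP//B3LYP-D3(BJ)/def2-SVP in the gas phase that comes to 8.9 kcal/mol. The blind forecast of 15.5 kcal/mol for the barrier in electronic energy above the separated molecules at ωB97M-V/def2-TZVP//B3LYP-D3(BJ)/def2-SVP in the gas phase lies 6.6 kcal/mol over the calculated value.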